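On seeing the two molecules the forecaster thought of a ring closure in which both new bonds would be made in one passage. The drawn reaction is `F/[CH:5]=[CH:1]/[CH:4]=[CH2:8].C1CC1[CH:3]=[O:9]>>F[C@@H:5]1[CH:1]=[CH:4][CH2:8][C@H:3](C2CC2)[O:9]1`. A chain of four carbons, C5, C1, C4 and C8, meets the carbonyl group of an aldehyde; C8-C3 forms, C5-O9 forms, and the product holds a six-membered ring with one oxygen in it.

How high would the climb be? The forecaster reasoned that bringing two molecules into one would cost entropy. It reasoned also that an aldehyde carbonyl without an acid to help it should be only a weak electrophile. The cyclopropyl group was expected to give no help, and the fluorine on C5 was expected to help the four-carbon chain only slightly. From this the forecaster concluded that the thermal barrier should be a high one.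

What about the two new bonds? The forecaster pictured electron density moving from C8 toward C3, and it reasoned that positive charge gathering on C5 would be steadied by the lone pairs of fluorine. It therefore expected the new carbon-carbon contact to be the tighter one at the saddle point and the carbon-oxygen contact to be the wider one.

Where along the way would the saddle point lie? The forecaster judged that bond making would be substantial while the ring would still be open, so it expected a place midway between the two sides.

Now to the calculation, and the names come first: partner A is `[CH2:8]=[CH:4]/[CH:1]=[CH:5]/F`, which bears C1, C4, C5 and C8, and partner B is `[O:9]=[CH:3]C1CC1`, which bears C3 and O9. The reacting atoms form a ring of six atoms at the transition state, in the endo arrangement, and the path has a single stage. The vibrational analysis at the saddle point has a single imaginary frequency of 536i cm-1.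

The carbon-carbon contact is the first length to ask about. The optimised saddle point has C8-C3 at 2.06 Å at the transition state. The forecast of 2.05 Å for C8-C3 is 0.01 Å shorter than the calculated value and counts as a hit.

Next is the contact between carbon and oxygen, which the same structure shows as C5-O9 at 2.00 Å. On this distance, the forecast of 2.35 Å for C5-O9 is 0.35 Å longer than the calculated value. By these lengths, the forecast that the carbon-carbon contact would be the tighter one does not hold.

What does it cost to get there? A convention is needed before any energy is named: barriers are counted from the separated molecules; unless something else is named they are given in free energy (low modes after Grimme, 1 M), in the gas phase, at ωB97M-V/def2-TZVP//B3LYP-D3(BJ)/def2-SVP. The shaping of the two molecules can be looked at separately, and the 25.9 kcal/mol of electronic energy to distort partner A, the 15.4 kcal/mol of electronic energy to distort partner B and the electronic interaction energy of -20.4 kcal/mol between them add up to the barrier of 20.9 kcal/mol in electronic energy above the separated molecules at B3LYP-D3(BJ)/def2-SVP in the gas phase. With the thermal terms included, the calculation arrives at a barrier of 38.9 kcal/mol in free energy (low modes after Grimme, 1 M) above the separated molecules at ωB97M-V/def2-TZVP//B3LYP-D3(BJ)/def2-SVP in the gas phase. The blind forecast of 33.0 kcal/mol for the barrier in free energy (low modes after Grimme, 1 M) above the separated molecules at ωB97M-V/def2-TZVP//B3LYP-D3(BJ)/def2-SVP in the gas phase lies 5.9 kcal/mol under the calculated value.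

The last question is how far the bonds have come at the top. For the counting, charges are IAO charges and bond orders are Wiberg bond orders in the IAO basis, at B3LYP-D3(BJ)/def2-SVP. By that count C8-C3 has covered 46% of the way to its product bond order at the transition state, and C5-O9 has covered 33% of the way to its product bond order. Across both, the two forming bonds have made 39% of their change in bond order on average. As to the place of the saddle point on the path, the blind forecast that the transition state would be central does not hold: the transition state is early.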